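`Cl[C:6](=[CH2:1])[CH:2]=[O:8].C1CO[CH:7]=[CH:9]C1>>Cl[C:6]1=[CH:2][O:8][C@H:9]2CCCO[C@H:7]2[CH2:1]1`

`F[C:6](=[CH2:1])[CH:2]=[O:8].C1CO[CH:7]=[CH:9]C1>>F[C:6]1=[CH:2][O:8][C@H:9]2CCCO[C@H:7]2[CH2:1]1`

As drawn, from left to right, either reaction is a hetero-Diels-Alder reaction of a heterodiene with an alkene.

One change separates the two structures: the chlorine on C6 in the chloro member is a fluorine on C6 in the fluoro member, and every other atom is drawn alike. In each member the heterodiene is a small unsaturated aldehyde, the chain C1, C6, C2, O8: C1 is a terminal methylene carbon double-bonded to C6, C6 holds the halogen and a single bond to C2, and C2 is the aldehyde carbon, double-bonded to O8. The alkene is the same molecule for both members: dihydropyran, a six-membered ring of five carbons and one oxygen, with the double bond C7-C9 and the ring oxygen attached to C7. Two new bonds form, C1-C7 and O8-C9. No bond breaks as drawn. C1-C6 drops to a single bond, as do C2-O8 and C7-C9, and C6-C2 rises to a double bond. The halogen sits on C6, an inner carbon of the heterodiene: C6 takes part in neither new bond and is directly bonded to C1, an atom of C1-C7. Each product is bicyclic, two six-membered rings sharing C7-C9, with the halogen still on C6, now double-bonded to C2, and O8 linking C2 to C9.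

No lower barrier is named where the two lie within 1.0 kcal/mol; the two barriers have one kind of zero: the separated molecules; the barriers are told in electronic energy, in the gas phase; both levels are asked on one set of geometries, optimised at B3LYP-D3(BJ)/def2-SVP.

The chloro member's barrier stands at 27.4 kcal/mol and the fluoro member's at 29.8 kcal/mol at B3LYP/def2-SVP, a gap of 2.4 kcal/mol with the chloro member as the lower.

The barriers at B3LYP-D3(BJ)/def2-SVP are 20.3 kcal/mol for the chloro member and 22.9 kcal/mol for the fluoro member; the gap is 2.6 kcal/mol, and the lower barrier is the chloro member's.

Set against B3LYP/def2-SVP, B3LYP-D3(BJ)/def2-SVP moves the chloro member's barrier by -7.1 kcal/mol and the fluoro member's by -6.9 kcal/mol; the gap between the two, counted as the fluoro member's barrier less the chloro member's, changes from +2.4 kcal/mol to +2.6 kcal/mol, by 0.2 kcal/mol.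

With 110 pairs of 138 reactions of this class counted, the same change of level moves a barrier by 7.3 kcal/mol in the median and a pair's gap by 0.3 kcal/mol, sizes without sign; eight of ten gaps move by 0.6 kcal/mol or less; the order that is called at B3LYP/def2-SVP, in 71 pairs, stands at B3LYP-D3(BJ)/def2-SVP in 64, is turned round in none and is too close to call in 7; the count holds this pair too.

With a further pair of the class in view, take the gap at B3LYP/def2-SVP as the estimate of the gap at B3LYP-D3(BJ)/def2-SVP, usually to within 0.6 kcal/mol; a barrier by itself moves by 7.3 kcal/mol in the median, at least twice as far as a gap (0.3 kcal/mol); how true either level is lies outside these numbers.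

The gap of this pair moves by 0.2 kcal/mol, which lies within the 0.6 kcal/mol of eight in ten; and the order stands: the lower barrier is the chloro member's at B3LYP/def2-SVP and at B3LYP-D3(BJ)/def2-SVP.

How often such an estimate holds was counted on some computed cases of the class; for further cases it may hold less often.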